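`C/[C:3](C1OCCO1)=[S+:4]\[O-:2].FC(F)(F)[C:9]#[CH:6]>>C[C@@:3]1(C2OCCO2)[S:4][O:2][C:9](C(F)(F)F)=[CH:6]1`

`C/[C:3](C1OCCO1)=[S+:4]\[O-:2].C[C:9]#[CH:6]>>C[C@@:3]1(C2OCCO2)[S:4][O:2][C:9](C)=[CH:6]1`

The pair shown is made of two reactions of a single class: from left to right as drawn, a 1,3-dipolar cycloaddition of a sulfine (a thiocarbonyl oxide) to an alkyne each time.

One change separates the two drawings: the trifluoromethyl member has a trifluoromethyl group on C9 where the methyl member has a methyl group. Left-hand side, both members: the same sulfine plus an alkyne. In the sulfine, C3 carries a methyl group and a five-membered ring with two oxygens, and is double-bonded to S4; S4 bears a formal plus charge and O2, attached to S4, a formal minus charge. The alkyne is a triple bond between C6, which carries hydrogen, and C9, which carries the varied group. Right-hand side, each member: one molecule, with a new five-membered ring running C3, S4, O2, C9, C6 and back to C3, and no formal charges. Two bonds are there that the left-hand side lacks: C3-C6 and O2-C9. C3-S4 drops to a single bond. C6-C9 drops to a double bond. No bond between labelled atoms is gone outright. C3 is drawn as a stereocentre on the right. The varied group sits directly on an atom whose bonds change, on both sides: on the left on the alkyne carbon C9, on the right on the ring carbon C9. In the ring that places it next to O2 and C6, with C3 and S4 further off.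

Reaction energies are ranked with their signs, the more negative being the lower, and not ranked at 1.0 kcal/mol or less apart; the four numbers rest on the structures optimised at B3LYP-D3(BJ)/def2-SVP; a reaction energy is, for both members, the difference between the separate, relaxed molecules of the two sides, left-hand side subtracted from right-hand side; the four reaction energies are electronic energies, computed for the gas phase.

For the reaction energy at B3LYP-D3(BJ)/def2-SVP the calculation returns -68.2 kcal/mol for the trifluoromethyl member and -64.3 kcal/mol for the methyl member: a difference of 3.9 kcal/mol, and the trifluoromethyl member lies lower.

At B3LYP-D3(BJ)/def2-TZVP the reaction energy of the trifluoromethyl member is -49.3 kcal/mol and that of the methyl member -46.1 kcal/mol, so that the trifluoromethyl member lies 3.2 kcal/mol lower.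

On paper, the methyl member's reaction forwards and the trifluoromethyl member's backwards add up to an exchange, whose energy is the methyl member's reaction energy less the trifluoromethyl member's.

The step from B3LYP-D3(BJ)/def2-SVP to B3LYP-D3(BJ)/def2-TZVP changes the reaction energy of the trifluoromethyl member by +18.9 kcal/mol and that of the methyl member by +18.2 kcal/mol; the difference was +3.9 kcal/mol and becomes +3.2 kcal/mol: a change of 0.7 kcal/mol.

For 566 pairs from 461 reactions of the class, the median sizes are 18.9 kcal/mol for the shift of a reaction energy and 0.6 kcal/mol for the change of a difference; in eight pairs out of ten the change stays at 1.3 kcal/mol or less; of 435 pairs with a lower member at B3LYP-D3(BJ)/def2-SVP, that member is still the lower at B3LYP-D3(BJ)/def2-TZVP in 389, the other one in none, and the call is too close in 46; this pair is part of that count.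

If the pair is a new one of this class, the difference at B3LYP-D3(BJ)/def2-SVP is kept as the estimate at B3LYP-D3(BJ)/def2-TZVP, with 1.3 kcal/mol either way covering eight cases out of ten; the lower member stays the lower in 389 of 435 pairs that can be ranked; the 0.6 kcal/mol of a difference compares with 18.9 kcal/mol for a reaction energy on its own: at least double; what is measured is the change of level, not the error of either level.

This pair: a change of 0.7 kcal/mol in the difference, within the 1.3 kcal/mol that covers eight pairs in ten; at B3LYP-D3(BJ)/def2-SVP as at B3LYP-D3(BJ)/def2-TZVP, the lower reaction energy belongs to the trifluoromethyl member.

How often such an estimate holds was counted on some computed cases of the class; for further cases it may hold less often.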